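On seeing `CC(=O)[N-:6][N+:8](C)=[CH2:2].C/[CH:5]=[CH:4]/C#N>>CC(=O)[N:6]1[N:8](C)[CH2:2][C@H:5](C)[C@H:4]1C#N`, the forecaster thought of the electronic pairing between the two ends that must meet. The step drawn here, read from left to right, is a 1,3-dipolar cycloaddition of an azomethine imine to an alkene. Partner A is `[CH2:2]=[N+:8](C)[N-:6]C(C)=O`, which bears C2, N6 and N8, and partner B is `C/[CH:5]=[CH:4]/C#N`, which bears C4 and C5. In partner A, C2 is a methylene end bonded to N8, N8 carries a methyl group and a formal positive charge, and N6 carries an acetyl group and a formal negative charge. In partner B, C5 carries a methyl group and C4 carries the cyano group. C2-C5 forms and N6-C4 forms. C2-N8 drops to a single bond, and C5-C4 drops to a single bond. The product holds a five-membered ring with two adjacent nitrogen atoms.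

The forecaster reasoned that the acetyl group would drain the charge of N6, and so mistook C2 for the nucleophilic end of partner A, which in an azomethine imine is the terminal nitrogen. It reasoned that C5 should be the electrophilic site of partner B and that C4 would bear the developing negative character stabilised by the cyano group. The forecaster concluded that C2-C5 should be considerably more developed at the transition state than N6-C4. The methyl group on C5 was thought to add some resistance at that end. From this pairing the forecaster guessed a carbon-carbon distance and a nitrogen-carbon distance that would be the longer of the two.

For the height of the barrier, the forecaster judged partner A a reactive dipole and partner B a good partner. It reasoned that the methyl group on C5 would dampen the electrophilicity of the alkene and that the acetyl group would reduce the nucleophilicity of N6. The forecaster argued that the dispersion correction and the choice of functional should pull the other way. From these opposing effects the forecaster inferred one figure for the barrier above the separated molecules. The forecaster pictured both forming bonds as still long at the transition state, with the alkene barely pyramidalised and the dipole only slightly bent. The forecaster concluded that the transition state should be early.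

The path has a single stage. Its endo saddle point has C2-C5 measuring 2.15 Å at the transition state. The forecast of 2.18 Å for C2-C5 is 0.03 Å longer than the calculated value and counts as a hit. The product structure has C2-C5 measuring 1.54 Å at the product end of the path. The other new bond comes next, and the saddle point has N6-C4 measuring 2.36 Å at the transition state. The forecast of 2.40 Å for N6-C4 is 0.04 Å longer than the calculated value and counts as a hit. Ring closure ends with N6-C4 measuring 1.47 Å at the product end of the path.

For the energies, energies are given in electronic energy at PBE0-D3(BJ)/def2-TZVP//B3LYP-D3(BJ)/def2-SVP in the gas phase, unless something else is named, and a barrier is counted from the separated molecules. The step as a whole carries a reaction energy of -40.2 kcal/mol in electronic energy between the separate, relaxed molecules of the two sides at PBE0-D3(BJ)/def2-TZVP//B3LYP-D3(BJ)/def2-SVP in the gas phase. When the saddle point is taken apart into its two partners, the 14.8 kcal/mol of electronic energy to distort partner A, the 8.9 kcal/mol of electronic energy to distort partner B and the electronic interaction energy of -19.2 kcal/mol between them add up to the barrier of 4.5 kcal/mol in electronic energy above the separated molecules at B3LYP-D3(BJ)/def2-SVP in the gas phase. The electronic distortion energy of partner B at B3LYP-D3(BJ)/def2-SVP in the gas phase, 8.9 kcal/mol, is smaller than that of partner A, 14.8 kcal/mol. The calculation arrives at a barrier of 7.3 kcal/mol in electronic energy above the separated molecules at PBE0-D3(BJ)/def2-TZVP//B3LYP-D3(BJ)/def2-SVP in the gas phase, and the blind forecast of 13.0 kcal/mol for the barrier in electronic energy above the separated molecules at PBE0-D3(BJ)/def2-TZVP//B3LYP-D3(BJ)/def2-SVP in the gas phase lies 5.7 kcal/mol over the calculated value.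

The electrons and the bonds remain. By bond order is meant the Wiberg bond order in the IAO basis, by charge the IAO charge, at B3LYP-D3(BJ)/def2-SVP. Between the two molecules, partner A has given up 0.11 e of charge at the transition state, and partner B has taken up 0.11 e of charge at the transition state. The two new bonds carry a bond order of 0.39 for C2-C5 at the transition state and a bond order of 0.23 for N6-C4. The other two changing bonds carry a bond order of 1.37 for C2-N8 and a bond order of 1.46 for C5-C4. In terms of progress, C2-C5 stands at 40% of its change in bond order, and N6-C4 stands at 23% of its change in bond order. On average the two forming bonds stand at 31% of their change in bond order, with a synchronicity of 0.74 at the transition state. The blind forecast that the transition state would be early holds: the saddle point is early.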